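Question: when the oxygen-protonated ketone `[CH2:3]=[CH:5]C(=[OH+])/[CH:8]=[CH:2]/[c:1]1ccc(Cl)cc1` closes to the cyclic cation `OC1=C[C@H](c2ccc(Cl)cc2)C[CH+]1`, how high is the barrier, how long is the forming bond at the transition state, and where on the path does that transition state stand?

The forecaster thought of the protonated ketone as a pentadienyl cation closing to a cyclopentenyl cation. It expected the positive charge of the product to be shared by C5 and C8, with help from the hydroxy group on the ring carbon between them, but it was probably mistaken about that help, since a group on the middle carbon of an allyl cation cannot take up the charge by resonance.

The labelled reaction is `[OH+]=C([CH:5]=[CH2:3])/[CH:8]=[CH:2]/[c:1]1ccc(Cl)cc1>>OC1=[CH:8][C@H:2]([c:1]2ccc(Cl)cc2)[CH2:3][CH+:5]1`. In the reactant the oxygen carries a hydrogen and the formal positive charge. C5 and C3 make up one arm on the central carbon, while C8 and C2 make up the other arm, and C2 carries the chlorophenyl group through C1. C3 is a methylene end. The bond C3-C2 forms. C3-C5 drops to a single bond, C8-C2 drops to a single bond, the carbon-oxygen bond drops to a single bond, and the bond from the central carbon to C8 rises to a double bond. The product is drawn with a five-membered ring. In that product the hydroxy group stands on the ring carbon between C5 and C8, and the formal positive charge is drawn on C5.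

The forecaster reasoned that the aryl group on C2 would make the open cation comfortable at that end. It expected part of that comfort to go as C2 became tetrahedral, and that loss should raise the barrier somewhat. The chlorine should do little beyond tempering the aryl donation. The forecaster judged that the methylene end C3 would bring no penalty to the closure. The forecaster assumed that no solvent would damp the charge, and it inferred a barrier from these points.

The forecaster reasoned that the new sigma bond and the stabilized product cation would make the step release energy. It concluded that the transition state should not come late. It pictured a forming bond that was still long, and it judged the position central.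

In the calculation the transition state has a single imaginary frequency of 501i cm-1. Its forming bond shows a C3-C2 distance of 1.96 Å at the transition state. The forecast of 2.20 Å for C3-C2 was 0.24 Å too long. The closed ring then has a C3-C2 distance of 1.54 Å at the product end of the path.

How far have the bonds come at the saddle point? Bond orders are Wiberg bond orders in the IAO basis and charges are IAO charges, at B3LYP-D3(BJ)/def2-SVP. The computed structure carries a C3-C2 bond order of 0.52 at the transition state, and C3-C2 has made 52% of its change in bond order. Beside it stand a C3-C5 bond order of 1.39 and a C8-C2 bond order of 1.22. The link to the aryl ring shows a C2-C1 bond order of 1.13. The blind forecast that the transition state would be central holds: the transition state is central. Along the path the bonds change in one stage.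

Next come the two carbons that join. The methylene end has -0.19 e on C3 at the reactant end of the path and -0.21 e on C3 at the transition state. The aryl-bearing end has -0.01 e on C2 at the reactant end of the path and -0.05 e on C2 at the transition state.

That leaves the energies. Unless something else is named, an energy here is a free energy (harmonic, 1 atm) at ωB97X-D/def2-TZVP on geometries from B3LYP-D3(BJ)/def2-SVP in the gas phase, and a barrier is counted from the minimum at the reactant end of the path. The closure as a whole comes with a reaction energy of 9.8 kcal/mol in free energy (harmonic, 1 atm) between the minima at the two ends of the path at ωB97X-D/def2-TZVP//B3LYP-D3(BJ)/def2-SVP in the gas phase. The forecaster's guess that the step would release energy does not hold at this level.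

What does a continuum around the cation do to the climb? In the calculation, going from the gas phase to the SMD (solvation model based on density) continuum model of acetonitrile at B3LYP-D3(BJ)/def2-SVP, in electronic energy, lowers the barrier, counted from the reactant at its lowest located minimum, by 6.2 kcal/mol. For the second continuum, going from the gas phase to the SMD (solvation model based on density) continuum model of toluene at B3LYP-D3(BJ)/def2-SVP, in electronic energy, lowers the barrier, counted from the reactant at its lowest located minimum, by 3.3 kcal/mol.

How high is the climb itself? The barrier in free energy (harmonic, 1 atm) above the minimum at the reactant end of the path in the gas phase, always with the saddle point and the minima on both sides as optimised at B3LYP-D3(BJ)/def2-SVP, comes to 24.8 kcal/mol at B3LYP-D3(BJ)/def2-SVP, 25.2 kcal/mol at B3LYP-D3(BJ)/def2-TZVP, 22.1 kcal/mol at M06-2X/6-31G(d), 22.7 kcal/mol at M06-2X/def2-TZVP and 22.2 kcal/mol at ωB97X-D/def2-TZVP. The blind forecast of 17.0 kcal/mol for the barrier in free energy (harmonic, 1 atm) above the minimum at the reactant end of the path at ωB97X-D/def2-TZVP//B3LYP-D3(BJ)/def2-SVP in the gas phase was 5.2 kcal/mol too low.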